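`N#CC[N:1]=[N+:2]=[N-:5].CC(C)(C)[CH:7]=[CH2:6]`

Two bonds have to be made: N1-C6 forms and N5-C7 forms. Nothing is marked as breaking. I commit to that list and look at the partners.

The azide is `N#CC[N:1]=[N+:2]=[N-:5]`. N1 carries the cyanomethyl group. N2 sits in the middle with the formal positive charge. N5 is the terminal nitrogen with the formal negative charge. The alkene is `CC(C)(C)[CH:7]=[CH2:6]`. C6 is the unsubstituted methylene end. C7 carries the tert-butyl group.

Now I pair the ends. The substituted nitrogen N1 goes to the methylene carbon C6. The terminal nitrogen N5 goes to C7, next to the tert-butyl group. That gives `CC(C)(C)[C@H:7]1[N:5]=[N:2][N:1](CC#N)[CH2:6]1`. I check the drawing. C6-C7 drops to a single bond, and so does N1-N2. The formal charges on N2 and N5 are gone. The product ring as drawn holds three nitrogens and two carbons.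

At the saddle point the reacting atoms N1, N2, N5, C7 and C6 form a ring of five atoms.

What is open? How high is the barrier? How does its value depend on the level chosen for the energy? I note the convention before any value: energies are given in electronic energy at B3LYP-D3(BJ)/def2-SVP in the gas phase, unless something else is named, and a barrier is counted from the separated molecules. The saddle point and the minima on both sides were optimised there, and every other level is a single point on those geometries.

I begin with the geometry's own level. The calculation finds a barrier of 11.8 kcal/mol in electronic energy above the separated molecules at B3LYP-D3(BJ)/def2-SVP in the gas phase. The product side comes with a reaction energy of -34.1 kcal/mol in electronic energy between the separate, relaxed molecules of the two sides at B3LYP-D3(BJ)/def2-SVP in the gas phase.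

Next I keep the name of the functional and go through the other basis sets. One of them yields a barrier of 10.2 kcal/mol in electronic energy above the separated molecules at B3LYP-D3(BJ)/6-31G(d)//B3LYP-D3(BJ)/def2-SVP in the gas phase. As for the shift, in electronic energy in the gas phase, the change from B3LYP-D3(BJ)/def2-SVP to B3LYP-D3(BJ)/6-31G(d)//B3LYP-D3(BJ)/def2-SVP lowers the barrier, counted from the separated molecules, by 1.5 kcal/mol. For the whole step I note a reaction energy of -36.1 kcal/mol in electronic energy between the separate, relaxed molecules of the two sides at B3LYP-D3(BJ)/6-31G(d)//B3LYP-D3(BJ)/def2-SVP in the gas phase.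

Then the triple-zeta set. Here I get a barrier of 16.1 kcal/mol in electronic energy above the separated molecules at B3LYP-D3(BJ)/def2-TZVP//B3LYP-D3(BJ)/def2-SVP in the gas phase. Against the starting level, in electronic energy in the gas phase, the change from B3LYP-D3(BJ)/def2-SVP to B3LYP-D3(BJ)/def2-TZVP//B3LYP-D3(BJ)/def2-SVP raises the barrier, counted from the separated molecules, by 4.3 kcal/mol. Alongside it stands a reaction energy of -26.9 kcal/mol in electronic energy between the separate, relaxed molecules of the two sides at B3LYP-D3(BJ)/def2-TZVP//B3LYP-D3(BJ)/def2-SVP in the gas phase.

Now another functional with the starting basis set. On the same geometries I obtain a barrier of 12.0 kcal/mol in electronic energy above the separated molecules at PBE0-D3(BJ)/def2-SVP//B3LYP-D3(BJ)/def2-SVP in the gas phase. In electronic energy in the gas phase, the change from B3LYP-D3(BJ)/def2-SVP to PBE0-D3(BJ)/def2-SVP//B3LYP-D3(BJ)/def2-SVP moves the barrier, counted from the separated molecules, by 0.3 kcal/mol, which counts as about the same. The step itself has a reaction energy of -42.0 kcal/mol in electronic energy between the separate, relaxed molecules of the two sides at PBE0-D3(BJ)/def2-SVP//B3LYP-D3(BJ)/def2-SVP in the gas phase.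

One level remains. Its result is a barrier of 17.6 kcal/mol in electronic energy above the separated molecules at M06-2X/6-311+G(d,p)//B3LYP-D3(BJ)/def2-SVP in the gas phase. The step comes out with a reaction energy of -37.3 kcal/mol in electronic energy between the separate, relaxed molecules of the two sides at M06-2X/6-311+G(d,p)//B3LYP-D3(BJ)/def2-SVP in the gas phase. For the shift, in electronic energy in the gas phase, the change from B3LYP-D3(BJ)/def2-SVP to M06-2X/6-311+G(d,p)//B3LYP-D3(BJ)/def2-SVP raises the barrier, counted from the separated molecules, by 5.8 kcal/mol.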